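The bonds at stake in `C[C@:3]1(C2CC2)[CH:5]=[CH:8][CH2:2][S:1]1(=O)=O>>C/[C:3](C1CC1)=[CH:5]/[CH:8]=[CH2:2].O=[S:1]=O` are C3-S1 and C2-S1: both break, and the drawing shows no new single bond. As drawn, from left to right, this step is a cheletropic loss of sulfur dioxide from a 3-sulfolene to a diene. The reactant is a five-membered ring of S1, C3, C5, C8 and C2. S1 is a sulfone sulfur: it carries two doubly bonded oxygen atoms, and its two ring bonds run to C3 and C2. C3 is a quaternary stereocentre, bearing a methyl group and a cyclopropyl group besides S1 and C5. C2 is a methylene carbon joined to S1 and C8. C5 and C8 each bear one hydrogen and share the ring's double bond. In the step, C5-C8 drops to a single bond, C3-C5 rises to a double bond, and C8-C2 rises to a double bond. The product is an open-chain diene: C3 now bears its methyl and cyclopropyl groups at a double bond to C5, with the methyl group trans to C8 across that bond, and C2 is a terminal methylene carbon. S1 ends as sulfur dioxide, with its two oxygen atoms and no bond to carbon. In this class one molecule passes through the saddle point; level, geometries and harmonic frequencies: B3LYP-D3(BJ)/def2-SVP, gas phase; both barriers count from the reactant at its lowest located minimum. The zero-point energy is the vibrational energy left at absolute zero; the saddle point's share less the starting point's is added to the electronic barrier. -2.2 kcal/mol: that is the correction of this step, whose barrier is 20.5 kcal/mol in electronic energy and 18.3 kcal/mol with zero-point energy. In the 488 steps counted for this class the median correction is -2.0 kcal/mol, four in five from -2.2 kcal/mol to -1.7 kcal/mol; this step's correction lies at the lower end of that range. For a further step of the class: its electronic barrier less 2.0 kcal/mol, margin 0.3 kcal/mol: enough in at least four of five counted steps. 20.5 kcal/mol less 2.0 kcal/mol leaves 18.5 kcal/mol; computed: 18.3 kcal/mol; the gap, 0.2 kcal/mol, lies inside the margin. This step's electronic barrier is better taken from ωB97M-V/def2-TZVP, which on the same geometries gives 34.1 kcal/mol.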